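`C#[C:7][CH:2](C)[CH2:4][C:5](C)=O`

How high is the barrier for this step, and how far does that number depend on the level of theory?

The bonds change in a ring of four reacting atoms at the saddle point, C2, C4, C5 and C7, and the step that holds this ring is `C#[C:7][CH:2](C)[CH2:4][C:5](C)=O>>C[CH:2]=[CH2:4].C#[C:7][C:5](C)=O`. Let us read the structures before any energy. In the reactant `C#[C:7][CH:2](C)[CH2:4][C:5](C)=O`, C2 carries a methyl group and the alkyne carbon C7, C4 is the methylene between C2 and C5, and C5 is the carbonyl carbon, which also bears a methyl group. On the product side stand `[CH2:4]=[CH:2]C` and `C#[C:7][C:5](C)=O`. Go through the two sides atom by atom and you can work out what has to happen. C5-C7 forms. C5-C4 breaks, and C7-C2 breaks. C2-C4 rises to a double bond. So the alkyne group ends up on C5, and C2 and C4 leave as the alkene.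

Where was the geometry found? The saddle point and the minima on both sides were optimised at B3LYP-D3(BJ)/def2-SVP, in gas phase. Two other levels, M06-2X/def2-TZVP and ωB97M-V/def2-TZVP, enter as single points on those geometries. That leaves three questions open. How high is the barrier at the geometry's own level? What do the two single-point levels give for the barrier and for the reaction energy? By how much does each differ from the geometry's own level?

Energies are given in electronic energy at B3LYP-D3(BJ)/def2-SVP in the gas phase, unless something else is named, and a barrier is counted from the minimum at the reactant end of the path. Starting from the optimised structures, the calculation finds a barrier of 81.9 kcal/mol in electronic energy above the minimum at the reactant end of the path at B3LYP-D3(BJ)/def2-SVP in the gas phase. For the whole step there is a reaction energy in electronic energy between the minima at the two ends of the path at B3LYP-D3(BJ)/def2-SVP in the gas phase that comes to 24.5 kcal/mol.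

Now the single points, in the order named above. With the first of them, the step carries a barrier of 85.1 kcal/mol in electronic energy above the minimum at the reactant end of the path at M06-2X/def2-TZVP//B3LYP-D3(BJ)/def2-SVP in the gas phase. Its companion figure for the whole step is a reaction energy in electronic energy between the minima at the two ends of the path at M06-2X/def2-TZVP//B3LYP-D3(BJ)/def2-SVP in the gas phase that comes to 25.8 kcal/mol. Set beside the geometry's own level, in electronic energy in the gas phase, the change from B3LYP-D3(BJ)/def2-SVP to M06-2X/def2-TZVP//B3LYP-D3(BJ)/def2-SVP raises the barrier, counted from the minimum at the reactant end of the path, by 3.1 kcal/mol.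

The second single-point level remains, and there the step carries a barrier of 85.2 kcal/mol in electronic energy above the minimum at the reactant end of the path at ωB97M-V/def2-TZVP//B3LYP-D3(BJ)/def2-SVP in the gas phase. For the whole step it gives a reaction energy in electronic energy between the minima at the two ends of the path at ωB97M-V/def2-TZVP//B3LYP-D3(BJ)/def2-SVP in the gas phase that comes to 25.7 kcal/mol. Set beside the geometry's own level once more, in electronic energy in the gas phase, the change from B3LYP-D3(BJ)/def2-SVP to ωB97M-V/def2-TZVP//B3LYP-D3(BJ)/def2-SVP raises the barrier, counted from the minimum at the reactant end of the path, by 3.3 kcal/mol.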